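Student: What does it do to the barrier of this cycloaddition when one methyl group on the alkene is swapped for a trimethylsilyl group?

Tutor: Begin with the drawings. The three-atom partner is `[CH:1]#[N+:5][NH-:4]`, with a carbon end C1, a central nitrogen N5 and a nitrogen end N4. The alkene of the trimethylsilyl member is `C[Si](C)(C)[C:3](C)=[CH2:2]`, and that of the methyl member is `C[C:3](C)=[CH2:2]`. In both alkenes C2 is a bare methylene end, and C3 bears one methyl group plus the group that varies. The change sits directly on a reacting atom, the one that takes up N4. Two new bonds form, C1-C2 and N4-C3, and the reacting atoms make a ring of five atoms at the transition state. The products are `C[C@@]1([Si](C)(C)C)CC=NN1` and `CC1(C)CC=NN1`.

Now the view from the structures alone. The forecaster pictured the dipole as the giving partner, which should push electron density into the empty orbital of the alkene. It reasoned that C3 would then carry a share of negative charge on the way up. A methyl group on C3 was expected to act purely as a donor and to make such charge unwelcome. The forecaster argued that the bonds from silicon to carbon would offer an empty orbital of low energy, and that this should steady the charge on C3. It thought that bending C3 out of its flat shape would cost little with silicon attached. The size of the silyl group was expected to matter little, since to the forecaster the long bonds at silicon would keep its methyl groups away from N4. The forecaster concluded that the trimethylsilyl member would have the lower barrier. It expected only a small gap, since it thought the group would sit on the carbon bonded later.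

Before any energy, the convention: the level is ωB97M-V/def2-TZVP//B3LYP-D3(BJ)/def2-SVP in the gas phase and the energies are given in electronic energy, unless something else is named; a barrier is counted from the separated molecules. On the order of the two members, the blind forecast that the trimethylsilyl member would have the lower barrier holds: the barrier in electronic energy above the separated molecules at ωB97M-V/def2-TZVP//B3LYP-D3(BJ)/def2-SVP in the gas phase for the trimethylsilyl member, 5.5 kcal/mol, is lower than that for the methyl member, 9.6 kcal/mol. In the calculation, the barrier in electronic energy above the separated molecules at ωB97M-V/def2-TZVP//B3LYP-D3(BJ)/def2-SVP in the gas phase of the trimethylsilyl member lies 4.1 kcal/mol below that of the methyl member. The blind forecast of 2.0 kcal/mol for the gap by which the trimethylsilyl member would lie below the other, both barriers taken in electronic energy above the separated molecules at ωB97M-V/def2-TZVP//B3LYP-D3(BJ)/def2-SVP in the gas phase, came out 2.1 kcal/mol too small.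

Next, the two transition states. The varied group stands on C3. The bond to ask about is N4-C3, and there N4-C3 at the transition state of the methyl member, 2.52 Å, is shorter than that bond at the transition state of the trimethylsilyl member, 2.56 Å. For what follows, by bond order is meant the Wiberg bond order in the IAO basis, at B3LYP-D3(BJ)/def2-SVP. As to the other geometric markers, the two members are about the same in the C1-C2 distance, the share of its change in bond order that C1-C2 has made and the share of its change in bond order that N4-C3 has made, all at the transition state. On the position along the path, the transition state is early in both members. At the end of the step, the reaction energy in electronic energy between the separate, relaxed molecules of the two sides at ωB97M-V/def2-TZVP//B3LYP-D3(BJ)/def2-SVP in the gas phase for the methyl member, -68.4 kcal/mol, is lower than that for the trimethylsilyl member, -66.9 kcal/mol. With the energies taken from the geometry's own method, the barrier in electronic energy above the separated molecules at B3LYP-D3(BJ)/def2-SVP in the gas phase for the methyl member, 5.9 kcal/mol, is higher than that for the trimethylsilyl member, 1.3 kcal/mol.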